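Let us put the step on the board and read the bonds off it: in `c1cncc([C@@H:7]([CH:9]=[CH2:5])[S:8][C:2]#[N:3])c1>>c1cncc(/[CH:7]=[CH:9]\[CH2:5][N:3]=[C:2]=[S:8])c1`, N3-C5 has to form and S8-C7 has to break. The step drawn here, read from left to right, is a [3,3]-sigmatropic rearrangement of an allylic cyanate or thiocyanate to an isocyanate or isothiocyanate.

We walk around the left-hand structure. C7 carries the pyridine ring, the sulfur S8 and a vinyl unit made of C9 and C5. S8 is bonded to C2, and C2 is triply bonded to N3. So the nitrogen end of the cyano group and the terminal methylene carbon C5 are the two atoms that have to meet. Now we look at the right-hand structure. C7-C9 rises to a double bond, C9-C5 drops to a single bond, and C2-S8 rises to a double bond. N3-C2 goes from the triple bond on the left to a double bond on the right. In the calculation, the reacting atoms form a ring of six atoms at the transition state: N3, C2, S8, C7, C9 and C5.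

What does it cost to reach that point? How high is the saddle point, how far does the number move with the method we quote it in, and where does the step end?

We fix the convention: the level is ωB97M-V/def2-TZVP//B3LYP-D3(BJ)/def2-SVP in the gas phase, the energies are given in electronic energy and a barrier is counted from the reactant at its lowest located minimum, unless something else is named. The saddle point then stands at a barrier of 25.5 kcal/mol in electronic energy above the reactant at its lowest located minimum at ωB97M-V/def2-TZVP//B3LYP-D3(BJ)/def2-SVP in the gas phase.

Now we leave the geometries alone and change only the method used for the energy on them. The barrier in electronic energy above the reactant at its lowest located minimum in the gas phase, always with the saddle point and the minima on both sides as optimised at B3LYP-D3(BJ)/def2-SVP, comes to 15.2 kcal/mol at B3LYP-D3(BJ)/def2-SVP, 15.4 kcal/mol at B3LYP/6-31G(d), 24.3 kcal/mol at M06-2X/def2-TZVP, 24.6 kcal/mol at ωB97X-D/def2-TZVP and 25.5 kcal/mol at ωB97M-V/def2-TZVP.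

Next we hold each value against the method that produced the geometries, one at a time. For the first comparison, from B3LYP-D3(BJ)/def2-SVP to B3LYP/6-31G(d)//B3LYP-D3(BJ)/def2-SVP the barrier, counted from the reactant at its lowest located minimum, moves by 0.2 kcal/mol: the two values count as about the same; both barriers are in electronic energy in the gas phase. For the second, from B3LYP-D3(BJ)/def2-SVP to M06-2X/def2-TZVP//B3LYP-D3(BJ)/def2-SVP the barrier, counted from the reactant at its lowest located minimum, rises by 9.1 kcal/mol; both barriers are in electronic energy in the gas phase. For the third, from B3LYP-D3(BJ)/def2-SVP to ωB97X-D/def2-TZVP//B3LYP-D3(BJ)/def2-SVP the barrier, counted from the reactant at its lowest located minimum, rises by 9.4 kcal/mol; both barriers are in electronic energy in the gas phase.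

That leaves the other end of the path, the isothiocyanate on the right. The step shows a reaction energy of -14.7 kcal/mol in electronic energy between the minima at the two ends of the path at B3LYP-D3(BJ)/def2-SVP in the gas phase. The same step shows a reaction energy of -6.1 kcal/mol in electronic energy between the minima at the two ends of the path at ωB97M-V/def2-TZVP//B3LYP-D3(BJ)/def2-SVP in the gas phase.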